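`F[B-:3](F)([CH2:1][CH:4]=[CH2:7])[N+:6](Cc1ccccc1Cl)=[CH2:5]`

The bond C7-C5 has to form and the bond C1-B3 has to break in this step: `F[B-:3](F)([CH2:1][CH:4]=[CH2:7])[N+:6](Cc1ccccc1Cl)=[CH2:5]>>F[B:3](F)[N:6](Cc1ccccc1Cl)[CH2:5][CH2:7][CH:4]=[CH2:1]`. The step drawn here, read from left to right, is a transfer of the allyl group from boron to the imine carbon within the adduct of an allylborane with an imine, over a ring of six, giving an aminoborane. What sits on boron in the reactant? B3 carries two fluorine atoms, the allyl carbon C1 and N6, and it bears the formal negative charge. And on nitrogen? N6 bears the formal positive charge; besides B3 it holds a benzyl group, whose ring has a chlorine on the carbon next to the ring carbon carrying the benzylic methylene, and it is doubly bonded to C5, a methylene end. Now follow the allyl group with me. It starts at C1, a methylene bonded to boron, passes through C4, which bears one hydrogen, and ends at C7, a methylene end doubly bonded to C4. What must happen to the double bonds you have just read off? C4-C1 rises to a double bond, C7-C4 drops to a single bond, and N6-C5 drops to a single bond. What is new in the product? A chain of four carbons, C5, C7, C4 and C1, now hangs on N6 and ends in the new double bond at C1. B3 bears its two fluorine atoms and N6, and both formal charges are gone. The geometries come from B3LYP-D3(BJ)/def2-SVP; the barriers, electronic energies in the gas phase, count from the reactant at its lowest located minimum. This step's numbers are for its boat transition state. +1.6 kcal/mol: by so much this step's barrier moves from B3LYP-D3(BJ)/def2-SVP, 11.3 kcal/mol, to B3LYP-D3(BJ)/def2-TZVP, 12.9 kcal/mol. In its class the 192 steps computed alike have a median move of +1.4 kcal/mol; the middle eight tenths reach from +1.0 kcal/mol to +1.9 kcal/mol: this step lies inside that span. For a next step of this class computed alike, add the class's median to its barrier at B3LYP-D3(BJ)/def2-SVP and allow 0.5 kcal/mol either way for the barrier at B3LYP-D3(BJ)/def2-TZVP: no fewer than eight of ten counted steps lay within the allowance. Taken as it is, this step's barrier at B3LYP-D3(BJ)/def2-SVP misses the one at B3LYP-D3(BJ)/def2-TZVP by 1.6 kcal/mol; the sum with the median is 12.7 kcal/mol, 0.2 kcal/mol the distance left: within the allowance. This step is itself among the 192 steps counted.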